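Start with the bonds to be made and broken in `C[B:8](C)[CH2:2]/[CH:1]=[CH:9]/c1ccccc1F>>C[B:8](C)[C@@H:9](c1ccccc1F)[CH:1]=[CH2:2]`: B8-C9 forms and B8-C2 breaks. As drawn, from left to right, this step is a 1,3-borotropic shift of an allylboron compound.

The reactant is one neutral molecule built around a boron atom, B8, which carries three carbon groups: two methyl groups and a chain of three carbons. Along that chain, C2 is the methylene carbon bonded to B8, C1 is the middle carbon, and C9 is the end carbon, which bears a benzene ring. C1 and C9 are joined by the double bond, drawn trans, with C2 and the ring on opposite sides of it. The ring has six carbons and one fluorine, which sits on the ring carbon next to the one joined to C9. C2 carries two hydrogens, while C1 and C9 carry one each.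

Two further bonds change along the chain: C2-C1 rises to a double bond and C1-C9 drops to a single bond. The two methyl groups stay on B8, and the ring stays on C9, so boron has three carbon neighbours on both sides of the arrow. No atom enters or leaves, and each hydrogen stays on its carbon, so the product is an isomer of the reactant.

What is new in the product is B8 on C9 and a vinyl group made of C1 and C2, with C2 as its terminal methylene. C9 now bears four different groups, namely B8, a hydrogen, the fluorinated ring and C1, and it is a stereocentre, drawn as a single configuration.

The geometries come from B3LYP-D3(BJ)/def2-SVP; the barriers, electronic energies in the gas phase, count from the reactant at its lowest located minimum. This step's barrier reads 16.1 kcal/mol at B3LYP-D3(BJ)/def2-SVP and 12.9 kcal/mol at ωB97M-V/def2-TZVP, a move by -3.2 kcal/mol. Its class, 131 steps computed alike, has a median of -1.6 kcal/mol for that change, with eight of ten from -2.9 kcal/mol to -0.5 kcal/mol: this step lies under the lower end of that span. A next step of this class computed alike: its barrier at B3LYP-D3(BJ)/def2-SVP plus the class's median, give or take 1.3 kcal/mol, is what to expect at ωB97M-V/def2-TZVP: it held in eight of ten or more of these steps. This step's own sum, 14.5 kcal/mol, misses its barrier at ωB97M-V/def2-TZVP by 1.6 kcal/mol: more than the allowance; without the median added the miss is 3.2 kcal/mol; this step is one of the 131 steps counted.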